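`CO[c:4]1[cH:5][cH:7]o[cH:2]1.Brc1ccc(C[CH:3]=[O:9])cc1`

Two bonds have to be made, C2-C3 and C7-O9, in the step `CO[c:4]1[cH:5][cH:7]o[cH:2]1.Brc1ccc(C[CH:3]=[O:9])cc1>>CO[C:4]1=[CH:5][C@@H:7]2O[C@H:2]1[C@@H:3](Cc1ccc(Br)cc1)[O:9]2`. Let us read the board slowly. C2 and C7 are the two carbons joined to the ring oxygen of `CO[c:4]1[cH:5][cH:7]o[cH:2]1`, and the methoxy group stands on C4. C3 and O9 are the carbonyl pair of `[O:9]=[CH:3]Cc1ccc(Br)cc1`, and a methylene links C3 to the bromophenyl ring. As we draw the product, C3-O9 drops to a single bond. C2-C4 drops to a single bond, C5-C7 drops to a single bond, and C4-C5 rises to a double bond.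

The step drawn here, read from left to right, is a hetero-Diels-Alder reaction of a diene with a heterodienophile.

We locate the saddle point and the minima on both sides at B3LYP-D3(BJ)/def2-SVP, and each other level in our round is a single point on those geometries. At the saddle point the reacting atoms form a ring of six atoms, and the shape is exo. How high is the barrier, and how far does its number differ from level to level? And what happens to the reaction energy on the same round?

For the energies we take the setting, unless another is named: electronic energy, B3LYP-D3(BJ)/def2-SVP, the gas phase, with a barrier measured from the separated molecules.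

We go through the single points one at a time, beginning with the shifts. From B3LYP-D3(BJ)/def2-SVP to B3LYP/6-31G(d)//B3LYP-D3(BJ)/def2-SVP the barrier, counted from the separated molecules, rises by 6.8 kcal/mol; both barriers are in electronic energy in the gas phase. The next level keeps that basis set and changes the functional: from B3LYP-D3(BJ)/def2-SVP to M06-2X/6-31G(d)//B3LYP-D3(BJ)/def2-SVP the barrier, counted from the separated molecules, moves by 0.1 kcal/mol: the two values count as about the same; both barriers are in electronic energy in the gas phase. Now we stay with that functional and change the basis set: from B3LYP-D3(BJ)/def2-SVP to M06-2X/def2-TZVP//B3LYP-D3(BJ)/def2-SVP the barrier, counted from the separated molecules, rises by 4.0 kcal/mol; both barriers are in electronic energy in the gas phase. The round closes on the basis set of the geometry's own level, with one further functional: from B3LYP-D3(BJ)/def2-SVP to ωB97X-D/def2-SVP//B3LYP-D3(BJ)/def2-SVP the barrier, counted from the separated molecules, rises by 1.1 kcal/mol; both barriers are in electronic energy in the gas phase.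

For the barriers themselves, level after level on the same structures (the saddle point and the minima on both sides, from B3LYP-D3(BJ)/def2-SVP), the barrier in electronic energy above the separated molecules in the gas phase reads 15.7 kcal/mol at B3LYP-D3(BJ)/def2-SVP, 22.5 kcal/mol at B3LYP/6-31G(d), 15.8 kcal/mol at M06-2X/6-31G(d), 19.7 kcal/mol at M06-2X/def2-TZVP and 16.8 kcal/mol at ωB97X-D/def2-SVP.

Now we turn to the two ends of the step, the separated reactants and the product. The geometry's own level assigns the step a reaction energy that comes to -1.6 kcal/mol between the separate, relaxed molecules of the two sides, in electronic energy at B3LYP-D3(BJ)/def2-SVP in the gas phase. In the same order of levels, next comes a reaction energy that comes to 2.5 kcal/mol between the separate, relaxed molecules of the two sides, in electronic energy at B3LYP/6-31G(d)//B3LYP-D3(BJ)/def2-SVP in the gas phase. Then we write down a reaction energy that comes to -9.6 kcal/mol between the separate, relaxed molecules of the two sides, in electronic energy at M06-2X/6-31G(d)//B3LYP-D3(BJ)/def2-SVP in the gas phase. After the change of basis set, the board carries a reaction energy that comes to -4.9 kcal/mol between the separate, relaxed molecules of the two sides, in electronic energy at M06-2X/def2-TZVP//B3LYP-D3(BJ)/def2-SVP in the gas phase. Our round ends with a reaction energy that comes to -6.4 kcal/mol between the separate, relaxed molecules of the two sides, in electronic energy at ωB97X-D/def2-SVP//B3LYP-D3(BJ)/def2-SVP in the gas phase.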